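`CC(=O)OC[n:2]1[n:5][n:1][c:3](-c2ccccc2)[n:4]1`

Two bonds have to be broken here, C3-N1 and N2-N5, and no new bond is made between atoms that were apart: `CC(=O)OC[n:2]1[n:5][n:1][c:3](-c2ccccc2)[n:4]1>>CC(=O)OC[N-:2][N+:4]#[C:3]c1ccccc1.[N:5]#[N:1]`. The reactant, `CC(=O)OC[n:2]1[n:5][n:1][c:3](-c2ccccc2)[n:4]1`, is built on a five-membered ring of four nitrogen atoms and one carbon atom. Going round this ring from the substituted nitrogen, the atoms run N2, N5, N1, C3, N4, with N4 joined back to N2. Two ring positions carry substituents. N2 bears a methylene carbon, and that carbon is bonded to the single-bonded oxygen of an acetate ester, so the side chain on N2 is an acetoxymethyl group. C3 bears a phenyl ring. N1, N4 and N5 carry no substituent. The two cuts divide the ring into two fragments, and one reactant gives two products. One fragment holds N5 and N1, which stay bonded to each other and leave as dinitrogen, `[N:5]#[N:1]`, where N5-N1 is drawn as a triple bond. The other fragment holds N2, N4 and C3, an open chain in that order: `CC(=O)OC[N-:2][N+:4]#[C:3]c1ccccc1`. N4 is the one ring atom that keeps both of its ring neighbours, and it is now the middle atom of this chain. In the chain, C3-N4 is drawn as a triple bond, N4 carries a positive formal charge and N2 a negative formal charge. The acetoxymethyl group stays on N2, which is one end of the chain, and the phenyl ring stays on C3, which is the other end. The acetate ester and the phenyl ring are drawn the same in reactant and product.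

For this reaction's class there is a card, counted over 39 reactions that we computed ourselves; as drawn, each is a loss of dinitrogen from a 2,5-disubstituted tetrazole to a nitrile imine, and each has a path that joins its two ends; all of them have an acceptor group, an alkyl group or a substituted alkyl group as their varied group; this reaction, of which the same holds, is not among them. At ωB97M-V/def2-TZVP//B3LYP-D3(BJ)/def2-SVP in the gas phase, all energies are electronic; a barrier counts from the minimum at the reactant end of the path. The card's barriers have a median of 51.5 kcal/mol, which is the card's estimate for this reaction; eight of ten lie between 45.7 kcal/mol and 52.9 kcal/mol. Tried on its own members, each left out in turn, the median of the others misses the calculated barrier by 2.3 kcal/mol on the mean; 79% of these estimates lie within two kcal/mol. For this reaction the calculation gives a barrier of 46.3 kcal/mol. That lies inside the span of the card's middle eight tenths. The estimate came out 5.2 kcal/mol too high, a miss larger than the card's mean error of 2.3 kcal/mol. At the saddle point, for C3-N1 eight of ten of the card's reactions have 1.78 Å to 1.83 Å; their median, the estimate, is 1.81 Å, and the calculation gives 1.82 Å, 0.01 Å from it; for N2-N5 eight of ten of the card's reactions have 2.13 Å to 2.26 Å; their median, the estimate, is 2.16 Å, and the calculation gives 2.13 Å, 0.03 Å from it. Judged by how far the bond changes have come, the transition state is late.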